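The forecaster could see the two structures, the bonds that change, the level and the medium, and it could see no number from the calculation. The step as drawn is `[O-][N+:6]([O-])=[CH:2]c1ccco1.[CH2:4]=[O:9]>>O=[N+:6]([O-])[C@H:2](c1ccco1)[CH2:4][O-:9]`. As drawn, from left to right, this step is an addition of a nitronate to an aldehyde, the carbon-carbon step of the Henry reaction. Partner A is `[O-][N+:6]([O-])=[CH:2]c1ccco1`, which bears C2 and N6, and partner B is `[CH2:4]=[O:9]`, which bears C4 and O9.

On the left, C2 carries the furan ring and a double bond to N6. N6 carries two oxygens, each drawn with a negative charge, and a positive charge of its own. C4 is the carbon of formaldehyde, with two hydrogens and a double bond to O9. On the right, C2-C4 is a new single bond, C2-N6 drops to a single bond, one bond from N6 to oxygen rises to a double bond, C4-O9 drops to a single bond, and O9 carries a negative charge.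

The forecaster reasoned that the charge of partner A would be spread over the two oxygens and C2. It expected the furan ring to spread that charge further, so C2 should be a soft and reluctant nucleophile. The forecaster judged formaldehyde an excellent electrophile, with nothing on C4 to shield it. The forecaster argued that gathering the spread charge onto O9 should cost something. It reasoned that the good electrophile would keep that cost in check. The forecaster reasoned that bringing two molecules together would add a further penalty. On that sum the forecaster guessed a figure for the free-energy barrier.

The forecaster thought that a charge held on one oxygen would be less stabilized than the spread charge of partner A, so the transition state should not be especially early. It reasoned that highly reactive formaldehyde would start bonding at a long separation. The forecaster concluded that the transition state should be central. It guessed a C2-C4 length partway between plain contact and a finished single bond.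

Now the computed structure. The optimised saddle point has a C2-C4 distance of 1.90 Å at the transition state. The forecast of 2.05 Å for C2-C4 was 0.15 Å too long, which counts as a hit. The new bond then settles at a C2-C4 distance of 1.61 Å at the product end of the path.

For how far each bond has come, bond orders are Wiberg bond orders in the IAO basis and charges are IAO charges, at B3LYP-D3(BJ)/ma-def2-SVP (with p functions on hydrogen). The saddle point carries a bond order of 0.53 for C2-C4 at the transition state, with a bond order of 1.08 for C2-N6 and a bond order of 1.44 for C4-O9. C2-C4 has made 60% of its change in bond order. The blind forecast that the transition state would be central holds: the saddle point is central.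

A chemist will also ask where the charge sits on the two reacting carbons. On partner A the path begins with C2 with a charge of -0.21 e at the reactant end of the path and arrives at C2 with a charge of -0.15 e at the transition state. On partner B it begins with C4 with a charge of 0.16 e at the reactant end of the path and arrives at C4 with a charge of 0.08 e at the transition state.

For the energies, barriers are counted from the separated molecules; unless something else is named they are given in free energy (low modes after Grimme, 1 M), in a conductor-like polarizable continuum model of dimethyl sulfoxide, at ωB97M-V/def2-TZVP//B3LYP-D3(BJ)/ma-def2-SVP (with p functions on hydrogen); the geometries were optimised in that medium too. The partners have to change shape to reach the saddle point, and the electronic distortion energy of partner A at B3LYP-D3(BJ)/ma-def2-SVP (with p functions on hydrogen) in a conductor-like polarizable continuum model of dimethyl sulfoxide, 8.8 kcal/mol, is smaller than that of partner B, 13.0 kcal/mol. Against that bill stands an electronic interaction energy of -19.5 kcal/mol between the two distorted partners at the transition state at B3LYP-D3(BJ)/ma-def2-SVP (with p functions on hydrogen) in a conductor-like polarizable continuum model of dimethyl sulfoxide. The path has a 2.2 kcal/mol barrier in electronic energy above the separated molecules at B3LYP-D3(BJ)/ma-def2-SVP (with p functions on hydrogen) in a conductor-like polarizable continuum model of dimethyl sulfoxide. Going from the gas phase to a conductor-like polarizable continuum model of dimethyl sulfoxide at B3LYP-D3(BJ)/ma-def2-SVP (with p functions on hydrogen), both on the geometries optimised in a conductor-like polarizable continuum model of dimethyl sulfoxide, in electronic energy, raises the barrier, counted from the separated molecules, by 6.9 kcal/mol.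

The step as drawn has a reaction energy in free energy (low modes after Grimme, 1 M) between the separate, relaxed molecules of the two sides at ωB97M-V/def2-TZVP//B3LYP-D3(BJ)/ma-def2-SVP (with p functions on hydrogen) in a conductor-like polarizable continuum model of dimethyl sulfoxide that comes to 9.5 kcal/mol. What a chemist wants last is the height of the pass. On the geometries optimised at B3LYP-D3(BJ)/ma-def2-SVP (with p functions on hydrogen), the saddle point's and those of the minima on both sides, the barrier in free energy (low modes after Grimme, 1 M) above the separated molecules in a conductor-like polarizable continuum model of dimethyl sulfoxide comes to 13.8 kcal/mol at B3LYP-D3(BJ)/ma-def2-SVP (with p functions on hydrogen), 14.7 kcal/mol at B3LYP-D3(BJ)/def2-TZVP, 15.1 kcal/mol at M06-2X/def2-TZVP, 14.8 kcal/mol at ωB97X-D/def2-TZVP and 14.5 kcal/mol at ωB97M-V/def2-TZVP. The blind forecast of 12.0 kcal/mol for the barrier in free energy (low modes after Grimme, 1 M) above the separated molecules at ωB97M-V/def2-TZVP//B3LYP-D3(BJ)/ma-def2-SVP (with p functions on hydrogen) in a conductor-like polarizable continuum model of dimethyl sulfoxide was 2.5 kcal/mol too low.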